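Which bonds change in the step `O=c1o[cH:8][cH:7][cH:5][c:9]1C(F)(F)F.FC(F)(F)[C:3]#[CH:1]>>O=C1O[C@H:8]2[CH:7]=[CH:5][C@:9]1(C(F)(F)F)[CH:1]=[C:3]2C(F)(F)F`, what sits at its reacting atoms, and what barrier does the calculation give for it? In `O=c1o[cH:8][cH:7][cH:5][c:9]1C(F)(F)F` a trifluoromethyl group sits on C9, next to the ring's carbonyl carbon, and the ring oxygen sits on C8, which bears one hydrogen; in `FC(F)(F)[C:3]#[CH:1]` a trifluoromethyl group sits on C3, and C1 is the alkyne end that bears a hydrogen. As drawn, from left to right, this step is a Diels-Alder reaction of a 2-pyrone with an alkyne.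

The pyrone is a six-membered ring of five carbons and one oxygen. Written with localised bonds, it has one ring double bond between C9 and C5 and another between C7 and C8, with C5-C7 single between them. The reacting ends of this ring are C8 and C9. Two bonds form: C9-C1 joins the ring carbon bearing the trifluoromethyl group to the hydrogen-bearing alkyne carbon, and C8-C3 joins the ring carbon bearing the oxygen to the alkyne carbon bearing the other trifluoromethyl group. Each new bond pairs one carbon bearing a trifluoromethyl group with one bearing a hydrogen. C9-C5 drops to a single bond, C7-C8 drops to a single bond, C5-C7 rises to a double bond, and C1-C3 drops to a double bond.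

New in the product `O=C1O[C@H:8]2[CH:7]=[CH:5][C@:9]1(C(F)(F)F)[CH:1]=[C:3]2C(F)(F)F` is a bicyclic skeleton: C8 and C9 are bridgeheads linked by three bridges of two atoms each, namely the ring oxygen with the carbonyl carbon, C7 with C5, and C3 with C1.

Geometries from B3LYP-D3(BJ)/def2-SVP; on them electronic energies in the gas phase, barriers from the separated molecules. 23.3 kcal/mol at B3LYP/def2-SVP, 14.3 kcal/mol at B3LYP-D3(BJ)/def2-SVP: this step's barrier moves by -9.0 kcal/mol between the two. Among the 163 steps of its class computed alike the median move is -9.9 kcal/mol; between -11.0 kcal/mol and -8.7 kcal/mol lie eight of ten: this step lies inside that span. Add the class's median to a barrier at B3LYP/def2-SVP: in eight of ten or more of these steps the sum lay within 1.2 kcal/mol of the barrier at B3LYP-D3(BJ)/def2-SVP; on a next step of the class allow for as much. This step's own sum, 13.4 kcal/mol, misses its barrier at B3LYP-D3(BJ)/def2-SVP by 0.9 kcal/mol: within the allowance; with nothing added the two barriers lie 9.0 kcal/mol apart; this step is one of the 163 steps counted.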